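We start with one line on the whiteboard: `COC(=O)[CH:9]=[N+:1]=[N-:2].CC(=O)OC[C:4]#[C:8]C>>COC(=O)[C@H:9]1[N:1]=[N:2][C:8](C)=[C:4]1COC(C)=O`. As drawn, from left to right, this step is a 1,3-dipolar cycloaddition of a diazo compound to an alkyne.

The forecaster thought of the two ends of the dipole straight away: C9 should be the nucleophilic end and N2 the electrophilic end. It reasoned that the oxygen of the acetoxymethyl group on C4 should pull electron density inductively and make C4 the more electrophilic alkyne carbon, but this ranking is probably mistaken, as such a pull tends to make the far carbon, C8, the more electrophilic one. The methyl-bearing C8 was thought to be the more electron-rich one, though it is probably the more electron-poor of the two. The forecaster expected C9-C4 to be the shorter forming bond at the transition state, since it would join the nucleophilic carbon to the supposedly electrophilic carbon, and N2-C8 should be the longer one. The forecaster judged that an alkyne with only alkyl-type substituents would be a poor dipolarophile. It expected the ester on the dipole to help. From these two thoughts it guessed a barrier above the complex of the two partners. The forecaster reasoned that this addition would be exothermic, and it concluded that the transition state would be early.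

Now we turn from that reasoning to the structures themselves. Partner A is `COC(=O)[CH:9]=[N+:1]=[N-:2]`, which bears N1, N2 and C9, and partner B is `C[C:8]#[C:4]COC(C)=O`, which bears C4 and C8. The drawing tells us that C9-C4 and N2-C8 are the two bonds that form in this step. The ring of the product holds five atoms.

What does the saddle point look like? The calculation finds a single imaginary frequency of 447i cm-1, and the path runs in one stage. The reacting atoms form a ring of five atoms there, and the non-reacting carbonyl group on C9 is s-trans.

We go to the carbon-carbon contact. The optimised structure has C9-C4 at 2.27 Å at the transition state; the forecast of 2.20 Å for C9-C4 came out 0.07 Å too short, which counts as a hit. Next we take the nitrogen-carbon contact in the same structure, with N2-C8 at 2.22 Å. The forecast of 2.50 Å for N2-C8 came out 0.28 Å too long. For comparison we write beside them C9-C4 at 1.50 Å at the product end of the path and N2-C8 at 1.43 Å.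

How far have the bonds come at this point? We agree on our terms: charges are IAO charges and bond orders are Wiberg bond orders in the IAO basis, at B3LYP-D3(BJ)/def2-SVP. On the board go C9-C4 with a bond order of 0.29 at the transition state and N2-C8 with a bond order of 0.29. Beside them we write C9-N1 with a bond order of 1.26, C4-C8 with a bond order of 2.45 and N1-N2 with a bond order of 2.29. We also note a synchronicity of 0.96 at the transition state. C9-C4 has made 29% of its change in bond order at the transition state, and N2-C8 has made 27% of its change in bond order. The blind forecast that the transition state would be early holds: this is an early transition state.

Now we are ready for energies, and we fix our terms once more: the level is ωB97M-V/def2-TZVP//B3LYP-D3(BJ)/def2-SVP in the gas phase, the energies are given in electronic energy and a barrier is counted from the complex of the two partners, unless something else is named. What do the two molecules pay to reach this shape? Partner A needs 21.0 kcal/mol of electronic energy to distort partner A into its transition-state shape at B3LYP-D3(BJ)/def2-SVP in the gas phase. Partner B needs 12.5 kcal/mol of electronic energy to distort partner B into its transition-state shape at B3LYP-D3(BJ)/def2-SVP in the gas phase. Once both are in place, we find an electronic interaction energy of -21.1 kcal/mol between the two distorted partners at the transition state at B3LYP-D3(BJ)/def2-SVP in the gas phase. On the orbitals we write down one comparison: the gap from the HOMO of partner A to the LUMO of partner B at B3LYP-D3(BJ)/def2-SVP, 7.1 eV, is larger than the gap from the HOMO of partner B to the LUMO of partner A at B3LYP-D3(BJ)/def2-SVP, 5.1 eV. The step as a whole comes with a -44.5 kcal/mol reaction energy at ωB97M-V/def2-TZVP//B3LYP-D3(BJ)/def2-SVP in the gas phase, in electronic energy, between the minima at the two ends of the path.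

That leaves the height of the saddle point, and the barrier in electronic energy above the complex of the two partners in the gas phase, always with the saddle point and the minima on both sides as optimised at B3LYP-D3(BJ)/def2-SVP, comes to 21.6 kcal/mol at B3LYP-D3(BJ)/def2-SVP, 23.3 kcal/mol at B3LYP/6-31G(d), 23.2 kcal/mol at B3LYP-D3(BJ)/def2-TZVP, 26.2 kcal/mol at M06-2X/def2-TZVP and 24.3 kcal/mol at ωB97M-V/def2-TZVP. The blind forecast of 22.0 kcal/mol for the barrier in electronic energy above the complex of the two partners at ωB97M-V/def2-TZVP//B3LYP-D3(BJ)/def2-SVP in the gas phase came out 2.3 kcal/mol too low.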